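What sits on the reacting atoms? In `CC[C:9](C)=[N+:2]=[N-:7]`, C9 carries a methyl group and an ethyl group and is bonded to N2, which is bonded to the terminal N7. In `[CH:1]#[C:4]COC(=O)OC`, C1 is the alkyne end that bears hydrogen, and C4 carries a methylene group leading through oxygen to the carbonate group. The drawing joins the two: `CC[C:9](C)=[N+:2]=[N-:7].COC(=O)OC[C:4]#[CH:1]>>CC[C@:9]1(C)[N:2]=[N:7][C:4](COC(=O)OC)=[CH:1]1`. As drawn, from left to right, this step is a 1,3-dipolar cycloaddition of a diazo compound to an alkyne.

Which bonds must change? C9-C1 and N7-C4 form. C9-N2 drops to a single bond, and C1-C4 drops from a triple to a double bond. The drawn product holds a five-membered ring.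

How high should the climb be? The forecaster reasoned that the two alkyl groups on C9 would make the dipole a better nucleophilic partner. It also expected them to obstruct the forming C9-C1 bond. It judged the alkyne essentially unactivated with only a mild inductive pull from the carbonate group. The forecaster concluded that these effects would roughly cancel.

How far down should the step lead? The forecaster reasoned that a triple bond and the dipole's pi system would give way to two strong sigma bonds and two ring double bonds. It thought that the new ring would cost hardly any energy. The forecaster concluded that the step would run downhill.

What does the calculation give for the climb? For all that comes next, unless the sentence names something else, read every energy as electronic energy at ωB97M-V/def2-TZVP on geometries from B3LYP-D3(BJ)/def2-SVP in the gas phase and every barrier as measured from the separated molecules. The climb comes out as a 7.9 kcal/mol barrier at ωB97M-V/def2-TZVP//B3LYP-D3(BJ)/def2-SVP in the gas phase, in electronic energy, above the separated molecules. The blind forecast of 16.0 kcal/mol for the barrier in electronic energy above the separated molecules at ωB97M-V/def2-TZVP//B3LYP-D3(BJ)/def2-SVP in the gas phase turned out 8.1 kcal/mol too high.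

Is there a second place to count from? The two partners can first form a complex. That starting point gives a 13.7 kcal/mol barrier at ωB97M-V/def2-TZVP//B3LYP-D3(BJ)/def2-SVP in the gas phase, in electronic energy, above the complex of the two partners.

What happens to the count when the level changes? The barrier in electronic energy above the separated molecules in the gas phase, always with the saddle point and the minima on both sides as optimised at B3LYP-D3(BJ)/def2-SVP, comes to 4.7 kcal/mol at B3LYP-D3(BJ)/def2-SVP, 7.4 kcal/mol at M06-2X/6-311+G(d,p), 4.1 kcal/mol at PBE0-D3(BJ)/def2-SVP and 7.9 kcal/mol at ωB97M-V/def2-TZVP. Two shifts are worth reading against the level of the geometries. From B3LYP-D3(BJ)/def2-SVP to M06-2X/6-311+G(d,p)//B3LYP-D3(BJ)/def2-SVP the barrier, counted from the separated molecules, rises by 2.7 kcal/mol; both barriers are in electronic energy in the gas phase. From B3LYP-D3(BJ)/def2-SVP to PBE0-D3(BJ)/def2-SVP//B3LYP-D3(BJ)/def2-SVP the barrier, counted from the separated molecules, moves by 0.6 kcal/mol: the two values count as about the same; both barriers are in electronic energy in the gas phase.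

And once a continuum surrounds the molecules? First, the barrier, counted from the separated molecules, rises by 1.1 kcal/mol on the way from the gas phase into a conductor-like polarizable continuum model of acetonitrile, at B3LYP-D3(BJ)/def2-SVP, in electronic energy. Next, the barrier, counted from the separated molecules, moves by 0.9 kcal/mol on the way from the gas phase into the SMD (solvation model based on density) continuum model of acetonitrile, at B3LYP-D3(BJ)/def2-SVP, in electronic energy: the two values count as about the same. Then the barrier, counted from the separated molecules, moves by 0.7 kcal/mol on the way from the gas phase into a conductor-like polarizable continuum model of toluene, at B3LYP-D3(BJ)/def2-SVP, in electronic energy: the two values count as about the same. Last, the barrier, counted from the separated molecules, moves by 0.7 kcal/mol on the way from the gas phase into the SMD (solvation model based on density) continuum model of toluene, at B3LYP-D3(BJ)/def2-SVP, in electronic energy: the two values count as about the same.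

Where does the step lead? The step shows a -51.6 kcal/mol reaction energy at B3LYP-D3(BJ)/def2-SVP in the gas phase, in electronic energy, between the minima at the two ends of the path. It also shows a -57.3 kcal/mol reaction energy at ωB97M-V/def2-TZVP//B3LYP-D3(BJ)/def2-SVP in the gas phase, in electronic energy, between the minima at the two ends of the path. The separate molecules give a -63.6 kcal/mol reaction energy at ωB97M-V/def2-TZVP//B3LYP-D3(BJ)/def2-SVP in the gas phase, in electronic energy, between the separate, relaxed molecules of the two sides. The blind forecast of -48.0 kcal/mol for the reaction energy in electronic energy between the separate, relaxed molecules of the two sides at ωB97M-V/def2-TZVP//B3LYP-D3(BJ)/def2-SVP in the gas phase turned out 15.6 kcal/mol too high.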